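`c1ccc([C:1]2=[C:4](C3CCC3)[C:3](=[O:10])[C:9](=[O:6])[O:8]2)cc1`

A phenyl group stands on C1 and a cyclobutyl group on C4; these two carbons share a double bond in the reactant, with O8 bonded to C1 and the carbonyl carbon C3 bonded to C4: `c1ccc([C:1]2=[C:4](C3CCC3)[C:3](=[O:10])[C:9](=[O:6])[O:8]2)cc1>>[O+:6]#[C-:9].c1ccc([C:1](=[O:8])[C:4](C2CCC2)=[C:3]=[O:10])cc1`. The step drawn here, read from left to right, is a loss of carbon monoxide from a furan-2,3-dione to an alpha-oxoketene.

The reactant, `[O:6]=[C:9]1[O:8][C:1](c2ccccc2)=[C:4](C2CCC2)[C:3]1=[O:10]`, is a five-membered ring of four carbons and one oxygen. Its ring runs from O8 to C1, on to C4, C3 and C9, and back to O8. C3 carries O10 as a ketone carbonyl. C9 carries O6 and is also bonded to O8, as the carbonyl carbon of a cyclic ester. None of the four ring carbons bears a hydrogen. Two bonds break, O8-C9 and C9-C3, and both of them belong to C9. This carbon leaves the ring with O6 as carbon monoxide, `[C-:9]#[O+:6]`, drawn with a triple bond between C9 and O6, a negative formal charge on C9 and a positive formal charge on O6. No bond appears between atoms that were unbonded in the reactant. The other product, `[O:10]=[C:3]=[C:4]([C:1](=[O:8])c1ccccc1)C1CCC1`, has the ring of the reactant opened. O8-C1 rises to a double bond, and O8 is now the oxygen of a ketone at C1. C4-C1 drops to a single bond. C3-C4 rises to a double bond, and C3, doubly bonded to both C4 and O10, is the central carbon of the ketene.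

Both levels are run on one set of geometries, from B3LYP-D3(BJ)/def2-SVP; the comparison is of electronic energies in the gas phase; each reaction energy is taken between the separate, relaxed molecules of the two sides. The reaction energy of this step is 20.6 kcal/mol at B3LYP/def2-SVP, 24.0 kcal/mol at B3LYP-D3(BJ)/def2-SVP; the shift is +3.4 kcal/mol. In this class, with 350 steps counted, the shift has its median at +3.0 kcal/mol; +2.6 kcal/mol to +3.2 kcal/mol holds eight of ten; this step, one of those counted, lies over that span. Given a further step of the class, the reaction energy at B3LYP-D3(BJ)/def2-SVP is estimated as the one at B3LYP/def2-SVP plus 3.0 kcal/mol, give or take 0.4 kcal/mol, that span's farthest reach from its median; the margin tells how well the one level can stand in for the other in this class, not how accurate either is. For this step the rule yields 20.6 kcal/mol plus 3.0 kcal/mol, that is 23.6 kcal/mol; the calculation at B3LYP-D3(BJ)/def2-SVP has 24.0 kcal/mol, a gap of 0.4 kcal/mol, inside the margin; since the margin is the span's longer side, a step beyond the end nearer the median can still lie inside it. B3LYP-D3(BJ)/def2-SVP puts this step's reaction energy too high: on the same geometries ωB97M-V/def2-TZVP gives +15.9 kcal/mol.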